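The forecaster thought at once of a hydrogen shift inside a ring. The reactant `C1=NCCO1` is a five-membered ring, written with labels as `C1[N:2]=[CH:1]O[CH2:7]1`. H7 sits on C7, the ring carbon next to the oxygen, and the imine nitrogen N2 lies one methylene carbon further on. C7-H7 breaks and N2-H7 forms. The product `[CH:1]1=[O+][CH-:7]C[NH:2]1` is drawn with a negative formal charge on C7 and a positive one on the oxygen.

What would such a shift cost? The forecaster reasoned that H7 would have to bridge two atoms set at a sharp angle to each other. It reasoned that the electron pair left on C7 could not flow into a new double bond along the way of the hydrogen. The forecaster pictured a product with separated charges and expected it to lie high above the neutral ring. Both burdens should add to the barrier, the forecaster argued, and it guessed a value beyond thermal reach.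

Where would the saddle point lie? The forecaster inferred that a step with so costly a product should have a late transition state. The breaking bond from C7 to H7 should then be stretched a good way, in the forecaster's view. The new bond from N2 to H7 was expected to stand only a little beyond its final length. The forecaster assumed that the neighbouring oxygen would do little for the developing carbanion.

How long are the two bonds in the optimised structures? The bond that gives up the hydrogen starts as C7-H7 at 1.10 Å at the reactant end of the path. At the saddle point the geometry has C7-H7 at 1.67 Å at the transition state. For this distance, the forecast of 1.55 Å for C7-H7 came out 0.12 Å too short, which counts as a hit.

The other side of the bridging hydrogen is N2-H7 at 1.30 Å, and the path ends with N2-H7 at 1.01 Å at the product end of the path. The blind forecast of 1.25 Å for N2-H7 at the transition state came out 0.05 Å too short, which counts as a hit.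

What moves at the saddle point? The structure there has a single imaginary frequency of 1504i cm-1. In that motion N2-H7 makes up 53% of the stretching of the two forming and breaking bonds in the imaginary mode, and C7-H7 makes up 47% of the stretching of the two forming and breaking bonds in the imaginary mode. As to the course of the path, the path has a single stage.

How high is the climb? A word on conventions comes before the energies: what follows is electronic energy at M06-2X/def2-TZVP on geometries from B3LYP-D3(BJ)/def2-SVP in the gas phase wherever nothing else is named, with each barrier counted from the minimum at the reactant end of the path. The product end gives a reaction energy in electronic energy between the minima at the two ends of the path at M06-2X/def2-TZVP//B3LYP-D3(BJ)/def2-SVP in the gas phase that comes to 65.2 kcal/mol. The saddle point stands for a barrier in electronic energy above the minimum at the reactant end of the path at M06-2X/def2-TZVP//B3LYP-D3(BJ)/def2-SVP in the gas phase that comes to 84.4 kcal/mol. On that height, the blind forecast of 75.0 kcal/mol for the barrier in electronic energy above the minimum at the reactant end of the path at M06-2X/def2-TZVP//B3LYP-D3(BJ)/def2-SVP in the gas phase came out 9.4 kcal/mol too low.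

How far have the bonds come at the top? Here the bond orders are of Wiberg's kind, in the IAO basis and the charges are IAO charges, at B3LYP-D3(BJ)/def2-SVP. The computed values are N2-H7 with a bond order of 0.52 at the transition state and C7-H7 with a bond order of 0.39, with N2-C1 with a bond order of 1.38 beside them. Counted as progress, N2-H7 has made 57% of its change in bond order, and C7-H7 has made 60% of its change in bond order. On average the two forming and breaking bonds stand at 59% of their change in bond order. Concerning the place of the saddle point along the path, the blind forecast that the transition state would be late does not hold: the transition state is central.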